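`C[CH:4]=[N+:6]=[N-:9].CSC1=CC(=O)[CH:3]=[CH:2]C1=O`

What does the barrier of this step come to at each of five levels of theory?

The ring in which the bonds change holds five atoms at the saddle point, C4, N6, N9, C3 and C2, and the step runs `C[CH:4]=[N+:6]=[N-:9].CSC1=CC(=O)[CH:3]=[CH:2]C1=O>>CSC1=CC(=O)[C@@H:3]2[N:9]=[N:6][C@@H:4](C)[C@@H:2]2C1=O`. The step drawn here, read from left to right, is a 1,3-dipolar cycloaddition of a diazo compound to an alkene.

Read the two molecules atom by atom. C4 carries a methyl group and one hydrogen and is bonded to N6, the middle atom of the chain, and N9 stands at the end of that chain. The other molecule is a six-membered ring with two carbonyl groups and a methylthio group on one ring carbon. C2 and C3 are joined by a ring double bond, and each carries one hydrogen. C2 is bonded to the carbonyl carbon next to the sulfur-bearing carbon, while C3 is bonded to the other carbonyl carbon.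

Two bonds form: C4-C2 links carbon to carbon, and N9-C3 links the end of the chain to the ring. In the drawn product, C2-C3 drops to a single bond and C4-N6 drops to a single bond.

The saddle point and the minima on both sides were optimised at B3LYP-D3(BJ)/def2-SVP, in gas phase. Each of the four other levels is a single point on those geometries. What does going to each of them do to the barrier, and what barrier stands at each level?

Unless the sentence names something else, read every energy as electronic energy at B3LYP-D3(BJ)/def2-SVP in the gas phase and every barrier as measured from the separated molecules.

Take the shifts one level at a time. For the first single point, in electronic energy in the gas phase, the change from B3LYP-D3(BJ)/def2-SVP to B3LYP/6-31G(d)//B3LYP-D3(BJ)/def2-SVP raises the barrier, counted from the separated molecules, by 7.7 kcal/mol. Going on to the next name, in electronic energy in the gas phase, the change from B3LYP-D3(BJ)/def2-SVP to M06-2X/def2-TZVP//B3LYP-D3(BJ)/def2-SVP raises the barrier, counted from the separated molecules, by 4.7 kcal/mol. The third single point brings a shift of its own: in electronic energy in the gas phase, the change from B3LYP-D3(BJ)/def2-SVP to ωB97M-V/def2-TZVP//B3LYP-D3(BJ)/def2-SVP raises the barrier, counted from the separated molecules, by 3.1 kcal/mol. For the fourth, in electronic energy in the gas phase, the change from B3LYP-D3(BJ)/def2-SVP to ωB97X-D/def2-TZVP//B3LYP-D3(BJ)/def2-SVP raises the barrier, counted from the separated molecules, by 5.4 kcal/mol.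

Now the barriers themselves, beginning from the geometry's own level, where the calculation gives a barrier that comes to 2.0 kcal/mol above the separated molecules, in electronic energy at B3LYP-D3(BJ)/def2-SVP in the gas phase. The first single point carries a barrier that comes to 9.7 kcal/mol above the separated molecules, in electronic energy at B3LYP/6-31G(d)//B3LYP-D3(BJ)/def2-SVP in the gas phase. Second in the same order stands a barrier that comes to 6.7 kcal/mol above the separated molecules, in electronic energy at M06-2X/def2-TZVP//B3LYP-D3(BJ)/def2-SVP in the gas phase. Third comes a barrier that comes to 5.1 kcal/mol above the separated molecules, in electronic energy at ωB97M-V/def2-TZVP//B3LYP-D3(BJ)/def2-SVP in the gas phase. Fourth comes a barrier that comes to 7.4 kcal/mol above the separated molecules, in electronic energy at ωB97X-D/def2-TZVP//B3LYP-D3(BJ)/def2-SVP in the gas phase.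

What separates the two ends of the step at these levels? The geometry's own level has a reaction energy that comes to -28.9 kcal/mol between the separate, relaxed molecules of the two sides, in electronic energy at B3LYP-D3(BJ)/def2-SVP in the gas phase. In the same order, the first single point has a reaction energy that comes to -24.4 kcal/mol between the separate, relaxed molecules of the two sides, in electronic energy at B3LYP/6-31G(d)//B3LYP-D3(BJ)/def2-SVP in the gas phase. The second has a reaction energy that comes to -31.3 kcal/mol between the separate, relaxed molecules of the two sides, in electronic energy at M06-2X/def2-TZVP//B3LYP-D3(BJ)/def2-SVP in the gas phase. The third has a reaction energy that comes to -35.6 kcal/mol between the separate, relaxed molecules of the two sides, in electronic energy at ωB97M-V/def2-TZVP//B3LYP-D3(BJ)/def2-SVP in the gas phase. The fourth has a reaction energy that comes to -32.8 kcal/mol between the separate, relaxed molecules of the two sides, in electronic energy at ωB97X-D/def2-TZVP//B3LYP-D3(BJ)/def2-SVP in the gas phase.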